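On seeing `C[CH2:4][NH:1][NH2:3]` set beside `CN[CH:9]=[O:7]`, the forecaster thought of a group transfer to the carbonyl group within a ring of six reacting atoms. The drawn structures fix what has to change. C4-C9 forms and H3-O7 forms, while C4-N1 breaks and N3-H3 breaks. The products are `CCC(O)NC` and `[H]/N=N/[H]`.

The forecaster reasoned that the cost would be large because an alkyl carbon has to be handed over where such transfers usually hand over a hydrogen. It reasoned that a saturated carbon could change partners only if its bond to nitrogen were stretched while the new carbon-carbon contact was still long. The forecaster argued further that the amide nitrogen next to the carbonyl carbon should make that carbon a poor electrophile, and that this would add to the cost. From these two points it expected a high barrier. For the hydrogen, the forecaster judged the transfer from nitrogen to oxygen to be the comparatively easy part, so it expected H3 to stand fairly close to O7 at the transition state. The carbon-nitrogen bond was expected to be elongated there but not severed. The forecaster pictured two bonds about equally made and two about equally broken, and it concluded that the transition state would be central.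

The RGD1 data set reports no path followed from this saddle point at a DFT level; it assigned the saddle point to this reaction with a trained classifier. The saddle point and the energies are the set's: electronic energies at B3LYP-D3/TZVP in the gas phase, each side as the set optimised it, each molecule on its own. Ours, at B3LYP-D3(BJ)/def2-SVP on the set's geometries, are the bond orders (Wiberg, IAO basis) and the IAO charges.

The geometry of the six-membered ring comes before the energies in this discussion. For the bond that releases the ethyl carbon, the optimised saddle point has a C4-N1 distance of 2.46 Å at the transition state. On that separation: the forecast of 2.10 Å for C4-N1 was 0.36 Å too short. The contact that replaces it on the carbon side appears with a C4-C9 distance of 2.16 Å. On the hydrogen side of the ring, the structure shows an H3-O7 distance of 1.59 Å. The forecast of 1.30 Å for H3-O7 was 0.29 Å too short. The bond that H3 has to give up stands beside it with an N3-H3 distance of 1.07 Å.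

Lengths of bonds of different kinds are awkward to set against each other, and the bond orders give a common scale. Among the two breaking bonds, the bond order of C4-N1 at the transition state, 0.30, is smaller than that of N3-H3, 0.73. Among the two forming bonds, the bond order of H3-O7 at the transition state, 0.16, is smaller than that of C4-C9, 0.46. Each bond order can also be expressed as a share of the bond's whole change between the reactant picture and the product picture. For the ethyl carbon, C4-N1 has made 70% of its change in bond order at the transition state, and C4-C9 has made 47% of its change in bond order. For the hydrogen, N3-H3 has made 21% of its change in bond order, and H3-O7 has made 19% of its change in bond order. The forming bonds are thus less equally made, and the breaking bonds less equally broken, than the forecaster pictured. What these shares do establish concerns the single picture at the saddle point: at the transition state, C4-N1 is further along than C4-C9, and at the transition state, C4-C9 is further along than H3-O7. The two bonds that only change their order are described by a bond order of 1.57 for N1-N3 at the transition state and a bond order of 1.45 for C9-O7. Over the ring as a whole, the four forming and breaking bonds have made 39% of their change in bond order on average. As to where the saddle point lies between the two sides, the blind forecast that the transition state would be central does not hold: the saddle point is early.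

The energies remain. For the overall change the data set has a reaction energy of 29.4 kcal/mol. The back reaction, from the hemiaminal and diazene, faces a reverse barrier above the separate products that comes to 46.4 kcal/mol. In the forward direction the calculation gives a barrier above the separate reactants that comes to 75.8 kcal/mol. With regard to this height, the blind forecast of 45.0 kcal/mol for the barrier was 30.8 kcal/mol too low. A second calculation, at the more reliable ωB97M-V/def2-TZVP//B3LYP-D3(BJ)/def2-SVP and with each molecule at its lowest located minimum, gives this step a forward barrier of 85.3 kcal/mol and a reaction energy of +19.8 kcal/mol.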